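Start with the groups on the reacting atoms. In `CC(C)/[CH:2]=[S+:9]/[O-:8]`, C2 bears an isopropyl group and one hydrogen, and a double bond joins it to S9, which carries a formal positive charge. S9 is also bonded to O8, which carries a formal negative charge. In `C[C:6](C1CC1)=[CH2:7]`, C6 bears a methyl group and a cyclopropyl ring, and its double bond runs to C7, a methylene end.

The reaction as drawn is `CC(C)/[CH:2]=[S+:9]/[O-:8].C[C:6](C1CC1)=[CH2:7]>>CC(C)[C@H:2]1[S:9][O:8][CH2:7][C@@:6]1(C)C1CC1`. As drawn, from left to right, this step is a 1,3-dipolar cycloaddition of a sulfine (a thiocarbonyl oxide) to an alkene.

Two bonds form here: the new bond C2-C6 and the new bond O8-C7. C2-S9 drops to a single bond, and C6-C7 drops to a single bond as well. The reacting atoms form a ring of five atoms at the transition state, which is exo.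

One saddle point lies on this path, yet its barrier can be quoted as several numbers. How high is it, and what is that height counted from? What becomes of the number when the structures stay and the method is exchanged? And what does a surrounding continuum do to it?

Take the height first. Barriers are counted from the separated molecules; unless something else is named they are given in electronic energy, in the gas phase, at ωB97M-V/def2-TZVP//B3LYP-D3(BJ)/def2-SVP. For this step the calculation arrives at a barrier of 23.3 kcal/mol in electronic energy above the separated molecules at ωB97M-V/def2-TZVP//B3LYP-D3(BJ)/def2-SVP in the gas phase.

What if the count starts elsewhere? The two molecules also form a complex on the way to the saddle point, and that minimum is a starting point of its own. From there the same saddle point has a barrier of 27.6 kcal/mol in electronic energy above the complex of the two partners at ωB97M-V/def2-TZVP//B3LYP-D3(BJ)/def2-SVP in the gas phase.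

How far apart do the two zeros lie on the surface where the structures were optimised? There, counted from the complex of the two partners the barrier in electronic energy at B3LYP-D3(BJ)/def2-SVP in the gas phase is 7.4 kcal/mol higher than counted from the separated molecules. The depth of the complex is no sharp number here: in a double-zeta basis close partners borrow each other's basis functions, and that lowers both the complex and the transition state by a few kcal/mol against the separated molecules.

Now exchange the method and keep the geometries. Keeping the structures of the saddle point and of the minima on both sides as B3LYP-D3(BJ)/def2-SVP gave them, the barrier in electronic energy above the separated molecules in the gas phase is 11.5 kcal/mol at B3LYP-D3(BJ)/def2-SVP, 24.6 kcal/mol at B3LYP/6-31G(d), 21.1 kcal/mol at B3LYP-D3(BJ)/def2-TZVP, 11.4 kcal/mol at PBE0-D3(BJ)/def2-SVP and 23.3 kcal/mol at ωB97M-V/def2-TZVP.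

How does each of these stand against the method of the geometries? Taken one at a time, set against B3LYP-D3(BJ)/def2-SVP, B3LYP/6-31G(d)//B3LYP-D3(BJ)/def2-SVP raises the barrier, counted from the separated molecules, by 13.0 kcal/mol, both in electronic energy in the gas phase. Next, set against B3LYP-D3(BJ)/def2-SVP, B3LYP-D3(BJ)/def2-TZVP//B3LYP-D3(BJ)/def2-SVP raises the barrier, counted from the separated molecules, by 9.5 kcal/mol, both in electronic energy in the gas phase. Lastly, set against B3LYP-D3(BJ)/def2-SVP, PBE0-D3(BJ)/def2-SVP//B3LYP-D3(BJ)/def2-SVP moves the barrier, counted from the separated molecules, by 0.1 kcal/mol, which counts as about the same, both in electronic energy in the gas phase.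

What does a continuum around the reacting molecules do to the count from the separated molecules? For one medium, going from the gas phase to a conductor-like polarizable continuum model of acetonitrile at B3LYP-D3(BJ)/def2-SVP, in electronic energy, raises the barrier, counted from the separated molecules, by 2.2 kcal/mol, and going from the gas phase to the SMD (solvation model based on density) continuum model of acetonitrile at B3LYP-D3(BJ)/def2-SVP, in electronic energy, raises the barrier, counted from the separated molecules, by 2.4 kcal/mol. For the other, going from the gas phase to a conductor-like polarizable continuum model of toluene at B3LYP-D3(BJ)/def2-SVP, in electronic energy, raises the barrier, counted from the separated molecules, by 1.2 kcal/mol, and going from the gas phase to the SMD (solvation model based on density) continuum model of toluene at B3LYP-D3(BJ)/def2-SVP, in electronic energy, raises the barrier, counted from the separated molecules, by 2.1 kcal/mol.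

Where does the step lead? The path ends at the five-membered ring of `CC(C)[C@H]1SOC[C@@]1(C)C1CC1`. The step shows a reaction energy of -28.6 kcal/mol in electronic energy between the minima at the two ends of the path at B3LYP-D3(BJ)/def2-SVP in the gas phase. The step closes with a reaction energy of -24.1 kcal/mol in electronic energy between the minima at the two ends of the path at ωB97M-V/def2-TZVP//B3LYP-D3(BJ)/def2-SVP in the gas phase.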